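`FC(F)(F)[C:4]#[N+:2][S-:6].CC(C)(C)[C:1]#[CH:5]>>CC(C)(C)[c:1]1[c:4](C(F)(F)F)[n:2][s:6][cH:5]1`

`C[C:4]#[N+:2][S-:6].CC(C)(C)[C:1]#[CH:5]>>CC(C)(C)[c:1]1[c:4](C)[n:2][s:6][cH:5]1`

Read from left to right, both reactions drawn here are of one class: each is a 1,3-dipolar cycloaddition of a nitrile sulfide to an alkyne.

The single change between the two structures is the group on C4: a trifluoromethyl group in the trifluoromethyl member, a methyl group in the methyl member. In each member, one partner is a nitrile sulfide, a linear chain in which C4 is triple-bonded to N2, and N2, with a formal positive charge, is bonded to S6, with a formal negative charge. The other partner, identical in the two members, is a terminal alkyne: C1 and C5 are joined by a triple bond, C1 carries a tert-butyl group, and C5 carries one hydrogen. Two bonds form, C4-C1 and S6-C5, and no drawn bond breaks. The triple bonds C4-N2 and C1-C5 each remain as a bond of the new ring. The varied group stands directly on C4, a reacting atom that gains the bond to C1. Each product is an isothiazole, a five-membered ring of three carbons, one nitrogen and one sulfur. Around that ring run C1, C4, N2, S6 and C5, with the tert-butyl group on C1, the varied group on C4 and the hydrogen on C5.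

The level B3LYP-D3(BJ)/def2-SVP and the gas phase hold for every barrier here; one set of geometries, from B3LYP-D3(BJ)/def2-SVP, serves both kinds of energy, and the harmonic frequencies come from there too; for either member a barrier is the height above the separated molecules; at 1.0 kcal/mol or less a gap counts as too close to call; the free energies are for 298.15 K, each molecule taken as an ideal gas at 1 atm; the free energy, unlike the electronic energy, counts that two separate molecules give up free motion to reach one saddle point.

In electronic energy the barrier is 6.4 kcal/mol for the trifluoromethyl member and 12.2 kcal/mol for the methyl member: the two lie 5.8 kcal/mol apart, and the trifluoromethyl member has the lower barrier.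

In free energy the calculation gives 19.4 kcal/mol for the trifluoromethyl member and 24.0 kcal/mol for the methyl member; the gap is 4.6 kcal/mol, and the lower barrier is the trifluoromethyl member's.

Between electronic energy and free energy the two barriers move by +13.0 kcal/mol (the trifluoromethyl member) and +11.8 kcal/mol (the methyl member); with its sign, as the methyl member's barrier less the trifluoromethyl member's, the gap reads +5.8 kcal/mol and then +4.6 kcal/mol: a move of 1.2 kcal/mol.

With 312 pairs of 247 reactions of this class counted, the sizes of the moves have these medians: 11.5 kcal/mol for a barrier, 0.4 kcal/mol for a gap; for eight of ten gaps the move is 1.0 kcal/mol or less; counted over the 99 pairs whose gap is called in electronic energy: the same order in free energy in 73, the other order in none, too close to call in 26; this pair is among those counted.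

As for a further pair of this class, take the gap in electronic energy as the estimate of the gap in free energy, usually to within 1.0 kcal/mol; against a gap's 0.4 kcal/mol, a barrier's own median move is 11.5 kcal/mol: twice as much or more; these numbers are on the change of the kind of energy alone, not on how true the harmonic treatment is.

Here the gap moves by 1.2 kcal/mol and so lies beyond the 1.0 kcal/mol that eight of ten keep; and the order stands: the lower barrier is the trifluoromethyl member's in electronic energy and in free energy.

How often such an estimate holds was counted on some computed cases of the class; for further cases it may hold less often.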